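`COC(=O)[c:1]1[n:11][n:6][cH:5][n:4][n:3]1.CCOC(=O)[C:10]#[CH:2]`

The bonds to be made and broken, among C1, C2, C5, C10 and the ring nitrogens, are read from the labelled reaction: `COC(=O)[c:1]1[n:11][n:6][cH:5][n:4][n:3]1.CCOC(=O)[C:10]#[CH:2]>>CCOC(=O)[C:10]1=[CH:2][C@@:1]2(C(=O)OC)[N:11]=[N:6][C@@H:5]1[N:4]=[N:3]2`.

The step drawn here, read from left to right, is a Diels-Alder reaction of an azine with an alkyne.

The azine is a six-membered ring of four nitrogen atoms and two carbon atoms, in which C1 and C5 stand opposite each other, with N3 and N4 on one side and N11 and N6 on the other. C1 bears a methyl ester group and C5 a hydrogen. The alkyne is the ethyl ester of propiolic acid: C10 bears the ethyl ester group, and C2, the terminal carbon, bears a hydrogen. The product is a single bicyclic molecule in which C1 and C5 are the bridgeheads, joined by three bridges of two atoms each: C2 and C10, N3 and N4, N11 and N6. C1-C2 and C5-C10 are the new bonds. The ring carbon bearing the ester meets the alkyne carbon bearing a hydrogen, and the ring carbon bearing a hydrogen meets the alkyne carbon bearing the ester. No pair of atoms bonded on the left comes apart on the right; what changes in the remaining bonds is their multiplicity. C2-C10, a triple bond in the alkyne, is a double bond in the product. C1-N3, C1-N11, N4-C5 and N6-C5 each drops to a single bond. N3-N4 and N11-N6 each rises to a double bond. C1 and C5 are both drawn as stereocentres.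

Both reaction energies are differences between the separate, relaxed molecules of the two sides, product side less reactant side; throughout this class two molecules become one; everything here is at B3LYP-D3(BJ)/def2-SVP in the gas phase, the geometries and harmonic frequencies too; free energies are for ideal gases at 298.15 K, each species at 1 atm; the entropy term of a correction is minus that temperature times the change of entropy, so a loss of entropy gives it a plus sign. This step has an electronic reaction energy of -52.3 kcal/mol; in free energy it stands at -34.6 kcal/mol: a correction of +17.7 kcal/mol. By itself the entropy term is +15.5 kcal/mol: of two molecules' translation and rotation only one molecule's is left in the product; zero-point energy and thermal enthalpy make up the other +2.2 kcal/mol of the correction. Over all 30,148 computed steps in which two molecules become one, whatever their class, none larger than 28 non-hydrogen atoms, the correction has a median of +18.1 kcal/mol, and four in five lie between +16.0 kcal/mol and +19.8 kcal/mol; so the rule by the count of molecules reads, for a step of no known class: its electronic reaction energy plus 18.1 kcal/mol, with 2.1 kcal/mol as the margin. That margin comes from the classes counted, most of them cycloadditions, and does not hold for every class: many steps that join two molecules add only about 15 kcal/mol. For the 182 steps counted in this class alone the correction has a median of +17.7 kcal/mol and spans +15.7 kcal/mol to +19.3 kcal/mol in four cases of five; this step lies inside that range. To estimate the reaction energy in free energy of a further step of this class, add 17.7 kcal/mol to its electronic reaction energy and allow a margin of 2.0 kcal/mol, and at least four in five of the counted corrections lie that near the median; the two margins come from how far the corrections scatter; the error of the level itself is in neither. On this step the rule by the count of molecules gives -34.2 kcal/mol against -34.6 kcal/mol computed: 0.4 kcal/mol apart, inside the count's margin of 2.1 kcal/mol. The class's rule on this step: -52.3 kcal/mol plus 17.7 kcal/mol gives -34.6 kcal/mol, which is the computed value to the tenth; here the class's rule comes nearer.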